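In the substrate `[CH2:5]=[CH:1]Cc1c(O)ccc(-c2ccc3c(c2)OCCO3)c1`, C5 is a terminal methylene end that bears no other group, while C1 bears a methylene group linking it to a ring that carries a hydroxyl group. In the cyclohexyl nitrile oxide `[C:2](#[N+:4][O-:7])C1CCCCC1`, C2 bears the cyclohexyl ring and is joined to N4, which carries O7. The product is `C1C(CCCC1)[C:2]1[CH2:5][C@H:1](Cc2c(ccc(c2)-c2ccc3OCCOc3c2)O)[O:7][N:4]=1`.

The drawing shows a cycloaddition of a nitrile oxide to a terminal alkene.

Two bonds form, C5-C2 and C1-O7. C5-C1 becomes single, and C2-N4 drops to a double bond. The product holds a new five-membered ring.

The forecaster had the structures, the changing bonds, the method and the questions, and no number. The forecaster reasoned that the alkene should behave like a simple alkyl-substituted olefin because a methylene group separates it from the ring. The forecaster expected an asynchronous transition state, with C5-C2 running ahead of C1-O7 because the terminal carbon is accessible. C1-O7 should remain the longer of the two. The forecaster argued that attraction between the two partners before reaction should be weakened at the transition state, and that this should raise the barrier. Both geometries and energies were taken from a neural network potential, OrbMol v2. The potential aims to copy ωB97M-V with def2-TZVPD. Geometries and energies both include a correction from a small network trained on like steps at the potential's target DFT level.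

What, then, does the saddle point look like? The computed geometry has lengths of 2.16 Å for C5-C2 and 2.32 Å for C1-O7 at the transition state. The guess of 2.22 Å for C5-C2 is 0.06 Å longer than the calculated value. On the carbon-oxygen contact, the guess of 2.40 Å for C1-O7 is 0.08 Å longer than the calculated value. The ring of the product has a C5-C2 length of 1.51 Å at the path's product end and C1-O7 at 1.44 Å at the path's product end.

How far have the bonds changed in the saddle-point structure? Wiberg bond orders and charges are from GFN2-xTB. The two new bonds stand at a bond order of 0.27 for C5-C2 in the transition structure and a bond order of 0.18 for C1-O7. Inside the partners, the calculation places a bond order of 1.69 for C5-C1, a bond order of 2.10 for C2-N4 and a bond order of 1.36 for N4-O7.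

Which partner gives up charge? The substrate has given up electron density at the saddle point, while the cyclohexyl nitrile oxide has taken up electron density at the transition state.

Now the height of the barrier. For the energies, the scale is gas-phase electronic energy, from the two partners' complex. The calculation arrives at a barrier of 18.4 kcal/mol. The blind forecast of 15.0 kcal/mol for the barrier lies 3.4 kcal/mol under the calculated value. For the step as a whole, the computed balance is an energy of reaction of -43.3 kcal/mol between the minima at either end. Only one starting conformer and arrangement of the partners was followed.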